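Which bonds change in this step, and how high is its barrier?

Good question. Begin with the groups on the reacting atoms, as drawn: `[CH:6]#[N+:8][NH-:2].CC(=O)N(C)[C:4](C)=[CH2:5]>>CC(=O)N(C)[C@:4]1(C)[CH:6]=[N:8][NH:2][CH2:5]1`.

The step drawn here, read from left to right, is a 1,3-dipolar cycloaddition of a nitrile imine to an alkene.

Take the three-atom partner to start with. C6 carries one hydrogen and is joined to N8 by a triple bond. N8 bears the formal plus charge and carries no hydrogen; its other neighbour is N2. N2 bears the formal minus charge and one hydrogen. C6 and N2 are therefore the two ends of this chain, with N8 in the middle.

Now the other partner. Its carbon-carbon double bond joins C4 to C5. C5 is a methylene end with two hydrogens and no other group. C4 carries no hydrogen: it bears a methyl group and a nitrogen, and that nitrogen carries a methyl group of its own and an acetyl group. The carbonyl carbon of the acetyl group stands two bonds away from C4.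

Next, pair up the ends of the two partners. C6 meets C4, and the new bond C6-C4 forms. N2 meets C5, and the new bond N2-C5 forms. C6-N8 drops to a double bond, and C4-C5 drops to a single bond. N8-N2 is drawn as a single bond on both sides of the arrow.

New in the product is a five-membered ring. In it, C4 is a stereocentre that still bears its methyl group and its amide nitrogen, C6 is doubly bonded to N8, and N2 is a neutral nitrogen with its one hydrogen.

On geometries from B3LYP-D3(BJ)/def2-SVP throughout: electronic energies in the gas phase, with barriers from the separated molecules. Between B3LYP/def2-SVP and B3LYP-D3(BJ)/def2-SVP this step's barrier moves by -7.2 kcal/mol: from 16.7 kcal/mol to 9.5 kcal/mol. The class's own record, 173 steps computed alike: a median move of -6.6 kcal/mol, eight of ten from -7.9 kcal/mol to -5.7 kcal/mol: this step lies inside that span. For a next step of this class computed alike: add the class's median to the barrier at B3LYP/def2-SVP and allow for 1.3 kcal/mol: in eight of ten or more of these steps the sum lay that near the barrier at B3LYP-D3(BJ)/def2-SVP. This step's own sum, 10.1 kcal/mol, misses its barrier at B3LYP-D3(BJ)/def2-SVP by 0.6 kcal/mol: within the allowance; taken as it is, the barrier at B3LYP/def2-SVP misses that at B3LYP-D3(BJ)/def2-SVP by 7.2 kcal/mol; this step is one of the 173 steps counted.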